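As drawn, `[CH2:7]=[N+:4]=[N-:6]` carries a methylene end, C7, joined to N4, which bears the formal positive charge, and N4 is joined to the terminal N6, which bears the negative one. In its partner `C/[CH:3]=[CH:8]/C=O` the alkene carbon C3 holds a methyl group and the alkene carbon C8 holds the aldehyde group. The product `C[C@H:3]1[CH2:7][N:4]=[N:6][C@@H:8]1C=O` shows what has to happen. C7-C3 forms and N6-C8 forms, C7-N4 drops to a single bond and C3-C8 drops to a single bond, and the methyl and aldehyde groups end up on neighbouring ring carbons. At the saddle point the reacting atoms C7, N4, N6, C8 and C3 make up a ring of five atoms, and in this transition state the aldehyde's carbonyl group is s-cis to the reacting C3-C8 double bond.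

The saddle point and the minima on both sides of it were optimised at B3LYP-D3(BJ)/def2-SVP; each further level enters as a single point on those geometries. A barrier quoted for this cycloaddition is therefore always a barrier at a named level, and the case allows that dependence to be laid out for one saddle point and for nothing beyond it. As to conventions, barriers are counted from the separated molecules; unless something else is named they are given in electronic energy, in the gas phase, at B3LYP-D3(BJ)/def2-SVP.

How far does the barrier differ once the geometry's own level is left? By what amount, and in which direction, for each of the two other levels?

For the first of them, going from B3LYP-D3(BJ)/def2-SVP to M06-2X/def2-TZVP//B3LYP-D3(BJ)/def2-SVP, in electronic energy in the gas phase, raises the barrier, counted from the separated molecules, by 4.4 kcal/mol. For the second, going from B3LYP-D3(BJ)/def2-SVP to PBE0-D3(BJ)/def2-TZVP//B3LYP-D3(BJ)/def2-SVP, in electronic energy in the gas phase, moves the barrier, counted from the separated molecules, by 0.9 kcal/mol, which counts as about the same.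

With the shifts stated, the absolute values can be set out in the same order of levels: the barrier in electronic energy above the separated molecules in the gas phase, always with the saddle point and the minima on both sides as optimised at B3LYP-D3(BJ)/def2-SVP, comes to 7.8 kcal/mol at B3LYP-D3(BJ)/def2-SVP, 12.2 kcal/mol at M06-2X/def2-TZVP and 8.7 kcal/mol at PBE0-D3(BJ)/def2-TZVP.

What does the step release at each of these levels? At the geometry's own level the calculation finds a reaction energy in electronic energy between the separate, relaxed molecules of the two sides at B3LYP-D3(BJ)/def2-SVP in the gas phase that comes to -27.5 kcal/mol. The next single point yields a reaction energy in electronic energy between the separate, relaxed molecules of the two sides at M06-2X/def2-TZVP//B3LYP-D3(BJ)/def2-SVP in the gas phase that comes to -29.8 kcal/mol. The remaining one has a reaction energy in electronic energy between the separate, relaxed molecules of the two sides at PBE0-D3(BJ)/def2-TZVP//B3LYP-D3(BJ)/def2-SVP in the gas phase that comes to -33.1 kcal/mol.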